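For the step `c1ccc(O[C:5]([CH:3]=[C:6]=[O:10])=[O:8])cc1.C[C:2](C(F)F)=[O:9]>>C[C@:2]1(C(F)F)[O:8][C:5](Oc2ccccc2)=[CH:3][C:6](=[O:10])[O:9]1`, how high is the barrier, how long are the two new bonds at the transition state, and where on the path does that transition state stand?

The forecaster could see the structures, the bonds that change, the level, the medium and what was asked; it could see no number of the calculation. As drawn, from left to right, this step is a [4+2] cycloaddition of an alpha-oxoketene with a carbonyl compound to a 1,3-dioxin-4-one. Partner A is `[O:10]=[C:6]=[CH:3][C:5](=[O:8])Oc1ccccc1`, which bears C3, C5, C6, O8 and O10, and partner B is `C[C:2](=[O:9])C(F)F`, which bears C2 and O9.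

Partner A carries the phenoxy group on C5, where O8 is the carbonyl oxygen, and C3 joins C5 to the ketene carbon C6, which holds O10. Partner B carries a methyl and a difluoromethyl group on its carbonyl carbon C2, and O9 is its carbonyl oxygen. As drawn, O8-C2 and C6-O9 form as new bonds. In the drawing, C5-C3 rises to a double bond, while O8-C5, C3-C6 and C2-O9 each drop to a single bond. The ring of the product has six atoms.

The forecaster reasoned that C6 should be very electrophilic between its two cumulated pi systems. It expected attack of O9 on C6 to be the first and most advanced event, with that bond well on its way at the transition state. It expected O8 to close onto C2 well behind that event, with a bond still long at that point. The forecaster reasoned that the difluoromethyl group should make C2 more electrophilic and O9 less nucleophilic, and that the two effects would roughly cancel. The forecaster thought that joining two molecules into one should add an entropic penalty to the electronic barrier. The forecaster concluded that these terms would give its estimate of the barrier. The forecaster concluded that the transition state would be central.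

Now the saddle point itself. The optimised structure has C6-O9 at 1.90 Å at the transition state. The forecast of 1.75 Å for C6-O9 is 0.15 Å shorter than the calculated value and counts as a hit. For the bond from O8 to C2, the saddle point shows O8-C2 at 2.07 Å. The forecast of 2.35 Å for O8-C2 is 0.28 Å longer than the calculated value. The product end of the path has C6-O9 at 1.40 Å at the product end of the path and O8-C2 at 1.44 Å.

How far have the bonds come? Here bond orders are Wiberg bond orders in the IAO basis and charges are IAO charges, at B3LYP-D3(BJ)/def2-SVP. The bond order of C6-O9 at the transition state, 0.33, is larger than that of O8-C2, 0.22. C6-O9 stands at 34% of its change in bond order at the transition state, and O8-C2 stands at 24% of its change in bond order. On average the two forming bonds stand at 29% of their change in bond order. The blind forecast that the transition state would be central does not hold: the transition state is early.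

Along the backbone of partner A the calculation has an O8-C5 bond order of 1.54 at the transition state, a C5-C3 bond order of 1.20 and a C3-C6 bond order of 1.43. The remaining two bonds show a C2-O9 bond order of 1.58 and an O10-C6 bond order of 2.00. Partner B has given up 0.08 e of charge at the transition state, and partner A has taken up 0.08 e of charge at the transition state. As for the frontier orbitals, the gap from the HOMO of partner B to the LUMO of partner A at B3LYP-D3(BJ)/def2-SVP, 5.6 eV, is larger than the gap from the HOMO of partner A to the LUMO of partner B at B3LYP-D3(BJ)/def2-SVP, 5.3 eV.

For the energies, what follows is free energy (low modes after Grimme, 1 atm) at ωB97M-V/def2-TZVP on geometries from B3LYP-D3(BJ)/def2-SVP in the gas phase wherever nothing else is named, with each barrier counted from the separated molecules. The electronic distortion energy of partner B at B3LYP-D3(BJ)/def2-SVP in the gas phase, 5.3 kcal/mol, is smaller than that of partner A, 17.0 kcal/mol. Against this distortion stands an electronic interaction energy of -22.6 kcal/mol between the two distorted partners at the transition state at B3LYP-D3(BJ)/def2-SVP in the gas phase. For the overall step the calculation gives a 1.2 kcal/mol reaction energy in free energy (low modes after Grimme, 1 atm) between the separate, relaxed molecules of the two sides at ωB97M-V/def2-TZVP//B3LYP-D3(BJ)/def2-SVP in the gas phase.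

The height of the barrier remains. Keeping the structures of the saddle point and of the minima on both sides as B3LYP-D3(BJ)/def2-SVP gave them, the barrier in free energy (low modes after Grimme, 1 atm) above the separated molecules in the gas phase is 16.2 kcal/mol at B3LYP-D3(BJ)/def2-SVP, 21.6 kcal/mol at B3LYP-D3(BJ)/def2-TZVP, 23.5 kcal/mol at M06-2X/def2-TZVP, 15.4 kcal/mol at PBE0-D3(BJ)/def2-SVP and 21.7 kcal/mol at ωB97M-V/def2-TZVP. The blind forecast of 26.0 kcal/mol for the barrier in free energy (low modes after Grimme, 1 atm) above the separated molecules at ωB97M-V/def2-TZVP//B3LYP-D3(BJ)/def2-SVP in the gas phase lies 4.3 kcal/mol over the calculated value.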